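`[Cl:9][C:4][Cl:6].CC[C:5]#[CH:3]>>CC[C:5]1=[CH:3][C:4]1([Cl:9])[Cl:6]`

`[Cl:9][C:4][Cl:6].[CH:3]#[CH:5]>>[Cl:9][C:4]1([Cl:6])[CH:3]=[CH:5]1`

The two reactions drawn here belong to one class: read from left to right, each is an addition of a singlet carbene to an alkyne (a cyclopropene forms).

The single change between the two structures is the group on C5: an ethyl group in the ethyl member, a hydrogen atom in the hydrogen member. In both members one molecule is dichlorocarbene, with C4 as its divalent carbon carrying Cl9 and Cl6; the other is a terminal alkyne with the triple bond C3-C5, and C3 bears a hydrogen atom. Two bonds form, C4-C3 and C4-C5, joining the carbene carbon to both alkyne carbons, and no bond breaks as drawn; C3-C5, triple in the alkyne, stands as a double bond in the product. The varied group sits directly on C5, an atom that gains a bond to C4. Each product is a cyclopropene, a three-membered ring with one carbon-carbon double bond. The ethyl member's product carries the ethyl group on a doubly bonded ring carbon, and the hydrogen member's product has a hydrogen atom there; the third ring carbon bears both chlorine atoms.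

The barriers are given in electronic energy, in the gas phase; gaps of 1.0 kcal/mol or less are left uncalled; for either member a barrier is the height above the separated molecules; each structure is the one optimised at B3LYP-D3(BJ)/def2-SVP, whatever the level of its energy.

At M06-2X/def2-TZVP, the ethyl member has a barrier of 2.0 kcal/mol and the hydrogen member one of 5.2 kcal/mol, a gap of 3.2 kcal/mol with the ethyl member as the lower.

At ωB97M-V/def2-TZVP the barrier is 3.2 kcal/mol for the ethyl member and 6.8 kcal/mol for the hydrogen member: the two lie 3.6 kcal/mol apart, and the ethyl member has the lower barrier.

Between M06-2X/def2-TZVP and ωB97M-V/def2-TZVP the two barriers move by +1.2 kcal/mol (the ethyl member) and +1.6 kcal/mol (the hydrogen member): the gap (the hydrogen member's barrier less the ethyl member's) goes from +3.2 kcal/mol to +3.6 kcal/mol and so moves by 0.4 kcal/mol.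

For the 135 pairs counted in this class, which 88 reactions make up, a gap moves by 0.1 kcal/mol in the median where a barrier moves by 1.8 kcal/mol (sizes alone), and by 0.2 kcal/mol or less in eight pairs of ten; where the gap is called at M06-2X/def2-TZVP, in 33 pairs, the order holds at ωB97M-V/def2-TZVP in 27, turns in none and is too close to call in 6; the class's count takes in this pair too.

As for a further pair of this class, the gap at ωB97M-V/def2-TZVP is usually found within 0.2 kcal/mol of the gap at M06-2X/def2-TZVP; the barriers themselves move at least twice as far: 1.8 kcal/mol in the median against 0.1 kcal/mol; what is counted is what the change of level does to a pair's gap, not the error of either level.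

This pair's gap moves by 0.4 kcal/mol, beyond the allowance of 0.2 kcal/mol; and the order stands: the lower barrier is the ethyl member's at M06-2X/def2-TZVP and at ωB97M-V/def2-TZVP.

How often such an estimate holds was counted on some computed cases of the class; for further cases it may hold less often.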